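Notes on a carboxyl shift from nitrogen to carbon, read off `C/[CH:3]=[C:5](/N)[N:9](N)[C:6](=O)O>>C[C@H:3]([C:6](=O)O)/[C:5](N)=[N:9]/N`.

What sits where in the reactant `C/[CH:3]=[C:5](/N)[N:9](N)[C:6](=O)O`. C3 bears a methyl group and one hydrogen and is drawn double-bonded to C5. C5 bears an amino group and is single-bonded to N9. N9 bears an amino group of its own and the carboxyl carbon C6, which has a carbonyl oxygen and a hydroxyl group. In the product `C[C@H:3]([C:6](=O)O)/[C:5](N)=[N:9]/N` the carboxyl group sits on C3, which is now a stereocentre, and N9 keeps only its amino group and C5.

Bookkeeping between the two pictures. C6-N9 breaks. C3-C6 forms. C3-C5 drops to a single bond. C5-N9 rises to a double bond. The four reacting atoms C3, C5, N9 and C6 form a ring of four atoms at the transition state, and the product side is one molecule.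

Before any numbers, what one would expect from the structures alone. The forecaster reasoned that a four-membered arrangement of the reacting atoms should be costly. It thought that a shift of a carbon group across a pi bond in a single event should be electronically poorly matched, so the barrier was expected to be high. The forecaster argued that the carboxyl carbon could get some help from its own pi system. It reasoned that the amino groups should make C3 nucleophilic and N9 a reasonable leaving atom, which should take the cost below that of a bare alkyl shift. For the geometry, the forecaster pictured C3-C6 as long at the transition state, since the bond would be only partly made and the small ring would keep the atoms apart. It expected C6-N9 to be clearly stretched from an amide-like length. The forecaster judged nitrogen the better leaving group and mistakenly thought that the enamine would push electron density toward N9 (an enamine pushes it toward its beta carbon, here C3), so it expected the cleavage of C6-N9 to be further along than the making of C3-C6.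

Now the saddle point itself. The calculation gives lengths of 1.55 Å for C6-N9 and 2.10 Å for C3-C6 at the transition state. On the breaking bond: the forecast of 1.90 Å for C6-N9 is 0.35 Å longer than the calculated value. On the forming bond: the forecast of 2.10 Å for C3-C6 is exactly the calculated value and counts as a hit.

How far has each bond changed there? A note on definitions: the bond orders are of Wiberg's kind, in the IAO basis and the charges are IAO charges, at B3LYP-D3(BJ)/def2-SVP on the data set's geometries. The calculation gives a C6-N9 bond order of 0.76 at the transition state and a C3-C6 bond order of 0.40. Turned into shares of the change: C6-N9 has made 30% of its change in bond order, and C3-C6 has made 42% of its change in bond order. On the two changing bonds: the blind forecast that C6-N9 would be further along than C3-C6 at the transition state has the numbers leaning against it: they put C3-C6 ahead, though not by enough on every measure for a firm call. The two backbone bonds of the ring show a C3-C5 bond order of 1.14 at the transition state and a C5-N9 bond order of 1.28. On the average: the two forming and breaking bonds have made 36% of their change in bond order on average. On where the saddle point stands between the two sides: the transition state is early.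

How is charge spread over the three atoms that swap partners? The calculation gives a charge of 0.53 e on C6 at the transition state, a charge of -0.35 e on C3 and a charge of -0.15 e on N9.

Only now the energies. Convention for my own later reading: energies are given in electronic energy at B3LYP-D3/TZVP in the gas phase, unless something else is named, and a barrier is counted from the reactant as the data set optimised it on its own. The energies are the RGD1 data set's own, at B3LYP-D3/TZVP; the set assigned the saddle point to this reaction with a trained classifier and reports no path followed from it at a DFT level; bond orders and charges are ours, at B3LYP-D3(BJ)/def2-SVP on the data set's geometries. The data set lists this step in the opposite direction: the side told here as the reactant is the one that it lists as the product, and the barrier told here is counted from the data set's own energies of the saddle point and of that side.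

How high is the climb? The calculation gives a 43.1 kcal/mol barrier in electronic energy at B3LYP-D3/TZVP in the gas phase (above the reactant as the data set optimised it on its own). On the barrier: the blind forecast of 40.0 kcal/mol for the barrier in electronic energy at B3LYP-D3/TZVP in the gas phase (above the reactant as the data set optimised it on its own) lies 3.1 kcal/mol under the calculated value.

How do the two sides compare? The calculation gives a -12.2 kcal/mol reaction energy in electronic energy at B3LYP-D3/TZVP in the gas phase (between the molecules of the two sides, each as the data set optimised it on its own). For the way back, the calculation gives a 55.3 kcal/mol reverse barrier in electronic energy at B3LYP-D3/TZVP in the gas phase (above the product as the data set optimised it on its own).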